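`CC[c:9]1o[cH:7][cH:8][cH:4]1.Clc1ccccc1[CH:6]=[O:3]`

How far does one group on C6 move this step, and at which reacting atom does the difference appear? Start with what is drawn: `CC[c:9]1o[cH:7][cH:8][cH:4]1.Clc1ccccc1[CH:6]=[O:3]>>CC[C@@:9]12O[C@@H:7]([CH:8]=[CH:4]1)[C@@H:6](c1ccccc1Cl)[O:3]2`. Here `CC[c:9]1[cH:4][cH:8][cH:7]o1` meets the aldehyde `[O:3]=[CH:6]c1ccccc1Cl`, and two bonds form, C7-C6 and C9-O3. The ring partner stays as it is across the pair, and the aldehyde alone changes: the 2-chlorophenyl group on C6 gives way to the 1,3-dioxolan-2-yl group, in `[O:3]=[CH:6]C1OCCO1`. That group is attached directly to C6, an atom that takes on a new bond, and C6 is attached to O3, the atom that takes on the other. Three things have to be known. How high does the step stand in each member? Which new bond answers to the change? What charge sits on the reacting atoms?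

Heights come first, and a height means nothing until it is clear what is being compared. The setting, unless another is named: electronic energy, ωB97M-V/def2-TZVP//B3LYP-D3(BJ)/def2-SVP, the gas phase, with a barrier measured from the separated molecules. On that footing, from the 2-chlorophenyl member to the 1,3-dioxolan-2-yl member the barrier in electronic energy above the separated molecules at ωB97M-V/def2-TZVP//B3LYP-D3(BJ)/def2-SVP in the gas phase goes down by 3.4 kcal/mol, from 18.9 kcal/mol to 15.5 kcal/mol.

A gap between two barriers is one number; the structures at the saddle point have to be looked at member by member. The terms for that need defining. By bond order is meant the Wiberg bond order in the IAO basis, by charge the IAO charge, at B3LYP-D3(BJ)/def2-SVP.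

The group stands on C6. The bond to ask about now is C7-C6, the new bond at that atom. Has it come further than C9-O3 in each member, or is it the reverse? C7-C6 is further along than C9-O3 at the transition state of the 2-chlorophenyl member, and at the transition state of the 1,3-dioxolan-2-yl member, C7-C6 is further along than C9-O3. An ordering of two bonds gives no measure of the distance between them. How evenly do the two change? The synchronicity at the transition state of the 1,3-dioxolan-2-yl member, 0.68, is smaller than that at the transition state of the 2-chlorophenyl member, 0.80.

A sceptic also wants to know what has stayed put. What of the overall progress of the two bonds, and the charges on the carbon atoms C7, C9 and C6? The two members are about the same in the mean share of their change in bond order that the two forming bonds have made, the charge on C7, the charge on C9 and the charge on C6, all at the transition state. Where on the path does each transition state stand? The transition state is central in both members. And where does the step end? The reaction energy in electronic energy between the separate, relaxed molecules of the two sides at ωB97M-V/def2-TZVP//B3LYP-D3(BJ)/def2-SVP in the gas phase for the 2-chlorophenyl member, -1.3 kcal/mol, is higher than that for the 1,3-dioxolan-2-yl member, -4.7 kcal/mol.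

Does the gap in the barriers survive when the energies come from the calculation that supplied the geometries? The barrier in electronic energy above the separated molecules at B3LYP-D3(BJ)/def2-SVP in the gas phase for the 1,3-dioxolan-2-yl member, 12.7 kcal/mol, is lower than that for the 2-chlorophenyl member, 18.5 kcal/mol.

One reacting atom is still open: O3, the aldehyde oxygen, bonded to C6 and bound for C9. What charge does it carry at the saddle point in each member? The charge on O3 at the transition state of the 2-chlorophenyl member, -0.50 e, is more positive than that at the transition state of the 1,3-dioxolan-2-yl member, -0.54 e. Does the charge on O3 go along with the barrier in this pair?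

In this pair the lower barrier in electronic energy above the separated molecules at ωB97M-V/def2-TZVP//B3LYP-D3(BJ)/def2-SVP in the gas phase goes with the more negative charge on O3 at the transition state.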